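In `CO/[CH:7]=[CH:2]/[CH:3]=[CH2:9].O=C1C=C(F)C(=O)[CH:1]=[CH:8]1>>CO[C@H:7]1[CH:2]=[CH:3][CH2:9][C@@H:8]2C(=O)C=C(F)C(=O)[C@H:1]12`, a methoxy group sits on C7, at one end of the four-carbon chain, and the other end, C9, is a methylene end. C1 and C8 each carry one hydrogen and each is bonded to a carbonyl carbon of the ring; the fluorine sits on the other ring double bond, on the carbon next to the carbonyl carbon at C1. C9-C8 and C7-C1 form and close a new ring of six atoms; C8-C1, C2-C7 and C9-C3 drop to single bonds, and C3-C2 rises to a double bond. The step drawn here, read from left to right, is a Diels-Alder reaction.

The forecaster reasoned that the methoxy group would raise the highest occupied orbital of the diene. It argued that the carbonyl groups and the fluorine would lower the empty orbital of the ring partner. The forecaster expected this pairing to ease the climb to the saddle point. It reasoned that the two new single bonds and the new double bond should be weighed against conjugation lost in both partners, and that the balance should lie on the product side.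

Unless something else is named, barriers are counted from the separated molecules and given in electronic energy, in the gas phase, at ωB97M-V/def2-TZVP//B3LYP-D3(BJ)/def2-SVP. The calculation gives a barrier of 14.1 kcal/mol at ωB97M-V/def2-TZVP//B3LYP-D3(BJ)/def2-SVP in the gas phase, in electronic energy, above the separated molecules. The blind forecast of 12.0 kcal/mol for the barrier in electronic energy above the separated molecules at ωB97M-V/def2-TZVP//B3LYP-D3(BJ)/def2-SVP in the gas phase lies 2.1 kcal/mol under the calculated value.

A second zero lies at the reactant end of the path, where the two partners form a complex. That choice yields a barrier of 18.5 kcal/mol at ωB97M-V/def2-TZVP//B3LYP-D3(BJ)/def2-SVP in the gas phase, in electronic energy, above the complex of the two partners. The gap between the two zeros also has a value at the level of the geometries. Counted from the complex of the two partners the barrier in electronic energy at B3LYP-D3(BJ)/def2-SVP in the gas phase is 8.5 kcal/mol higher than counted from the separated molecules. One caution: in a basis of this size each partner borrows the other's basis functions once the two are close, which lowers the complex and the transition state by a few kcal/mol against the separated molecules (basis-set superposition).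

The structures now stay fixed while the level changes. Level after level on the same structures (the saddle point and the minima on both sides, from B3LYP-D3(BJ)/def2-SVP), the barrier in electronic energy above the separated molecules in the gas phase reads 6.6 kcal/mol at B3LYP-D3(BJ)/def2-SVP, 17.9 kcal/mol at B3LYP/6-31G(d), 13.3 kcal/mol at M06-2X/def2-TZVP, 10.7 kcal/mol at ωB97X-D/def2-SVP and 14.1 kcal/mol at ωB97M-V/def2-TZVP. Measured from that first entry, from B3LYP-D3(BJ)/def2-SVP to B3LYP/6-31G(d)//B3LYP-D3(BJ)/def2-SVP the barrier, counted from the separated molecules, rises by 11.3 kcal/mol; both barriers are in electronic energy in the gas phase. In the same way, from B3LYP-D3(BJ)/def2-SVP to M06-2X/def2-TZVP//B3LYP-D3(BJ)/def2-SVP the barrier, counted from the separated molecules, rises by 6.7 kcal/mol; both barriers are in electronic energy in the gas phase. The third comparison is this: from B3LYP-D3(BJ)/def2-SVP to ωB97X-D/def2-SVP//B3LYP-D3(BJ)/def2-SVP the barrier, counted from the separated molecules, rises by 4.1 kcal/mol; both barriers are in electronic energy in the gas phase.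

The medium comes last, with two continuum models for each of two solvents. For the first solvent, the barrier, counted from the separated molecules, falls by 1.7 kcal/mol on the way from the gas phase into a conductor-like polarizable continuum model of acetonitrile, at B3LYP-D3(BJ)/def2-SVP, in electronic energy. With its second model, the barrier, counted from the separated molecules, falls by 1.1 kcal/mol on the way from the gas phase into the SMD (solvation model based on density) continuum model of acetonitrile, at B3LYP-D3(BJ)/def2-SVP, in electronic energy. Turning to the other solvent, the barrier, counted from the separated molecules, moves by 0.8 kcal/mol on the way from the gas phase into a conductor-like polarizable continuum model of toluene, at B3LYP-D3(BJ)/def2-SVP, in electronic energy: the two values count as about the same. With the second model there, the barrier, counted from the separated molecules, moves by 0.2 kcal/mol on the way from the gas phase into the SMD (solvation model based on density) continuum model of toluene, at B3LYP-D3(BJ)/def2-SVP, in electronic energy: the two values count as about the same.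

The step ends at the product `CO[C@H]1C=CC[C@@H]2C(=O)C=C(F)C(=O)[C@H]12`. The step has a -39.5 kcal/mol reaction energy at ωB97M-V/def2-TZVP//B3LYP-D3(BJ)/def2-SVP in the gas phase, in electronic energy, between the separate, relaxed molecules of the two sides. The blind forecast of -30.0 kcal/mol for the reaction energy in electronic energy between the separate, relaxed molecules of the two sides at ωB97M-V/def2-TZVP//B3LYP-D3(BJ)/def2-SVP in the gas phase lies 9.5 kcal/mol over the calculated value. The path has a -35.1 kcal/mol reaction energy at ωB97M-V/def2-TZVP//B3LYP-D3(BJ)/def2-SVP in the gas phase, in electronic energy, between the minima at the two ends of the path. Its two ends also carry a -28.6 kcal/mol reaction energy at B3LYP-D3(BJ)/def2-SVP in the gas phase, in electronic energy, between the minima at the two ends of the path.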